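The imine `C[N:6]=[CH2:9]` is the same in both reactions. Its partner is an ether: `C[O:2][CH3:7]` in the hydrogen member, `C[O:2][CH2:7]C` in the methyl member. The products are `C[N:6]([CH2:9][O:2]C)[CH3:7]` and `C[N:6]([CH2:9][O:2]C)[CH2:7]C`.

Which bonds change? Read off the drawn structures, C7-N6 forms, O2-C9 forms and C7-O2 breaks, while C9-N6 drops to a single bond. The four reacting atoms C7, O2, C9 and N6 make up a ring of four atoms at the saddle point.

Where does the varied group sit? It sits directly on C7, the carbon that gives up its bond to O2 and takes up a bond to N6. In one member C7 belongs to a methyl group, in the other it is the methylene carbon of an ethyl group.

What does an extra methyl group on C7 do to the barrier, to the bonds around C7 and to the charges there? For the energies, the level is B3LYP-D3/TZVP in the gas phase and the energies are given in electronic energy, unless something else is named; a barrier is counted from the separate reactants, each as the data set optimised it on its own. The energies are the RGD1 data set's own, at B3LYP-D3/TZVP; the set assigned each saddle point to its reaction with a trained classifier and reports no path followed from any of them at a DFT level; bond orders and charges are ours, at B3LYP-D3(BJ)/def2-SVP on the data set's geometries.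

How do the two barriers compare? The calculation gives this result: the barrier in electronic energy at B3LYP-D3/TZVP in the gas phase (above the separate reactants, each as the data set optimised it on its own) of the methyl member lies 1.1 kcal/mol below that of the hydrogen member.

What do the bonds look like at each saddle point? As a convention, the bond orders are of Wiberg's kind, in the IAO basis and the charges are IAO charges, at B3LYP-D3(BJ)/def2-SVP on the data set's geometries. For the two new bonds, O2-C9 is further along than C7-N6 at the transition state of the hydrogen member, and O2-C9 is further along than C7-N6 at the transition state of the methyl member. For the two bonds at the substituted carbon, the calculation finds that at the transition state of the methyl member, C7-O2 is further along than C7-N6.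

Where does each saddle point lie between the two sides? According to the calculation, the transition state is central in both members.

Which quantities does the change leave alone? In the calculation, the two members are about the same in the share of its change in bond order that C7-N6 has made, the share of its change in bond order that O2-C9 has made, the share of its change in bond order that C7-O2 has made, the charge on C9 and the charge on N6, all at the transition state.

What charge sits on C7, the atom that bears the group? The calculation finds that the charge on C7 at the transition state of the methyl member, -0.06 e, is more positive than that at the transition state of the hydrogen member, -0.23 e.

And on O2, the atom from which C7 parts? Here the calculation finds that the charge on O2 at the transition state of the methyl member, -0.36 e, is more negative than that at the transition state of the hydrogen member, -0.33 e.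

What of the product side? By the calculation, the reaction energy in electronic energy at B3LYP-D3/TZVP in the gas phase (between the molecules of the two sides, each as the data set optimised it on its own) for the hydrogen member, -18.2 kcal/mol, is lower than that for the methyl member, -15.6 kcal/mol.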